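How far along its path does the saddle point of this step lie, and does the step go with others of its class?

Good question, and the answer starts at the reactant end of the path, before any bond has started to change, with the two molecules on the left of the arrow: `C[N+:8](=[CH2:1])[CH2-:9].C[C:4]#[C:3]Br>>C[N:8]1[CH2:1][C:4](C)=[C:3](Br)[CH2:9]1`. As drawn, from left to right, this step is a 1,3-dipolar cycloaddition of an azomethine ylide to an alkyne.

Take the left side atom by atom. The azomethine ylide `C[N+:8](=[CH2:1])[CH2-:9]` has the nitrogen N8 at its centre, with a formal positive charge. N8 carries a methyl group and two methylene carbons: C1, joined to N8 by a double bond, and C9, joined to N8 by a single bond and bearing the formal negative charge. Apart from N8, each of these two ends carries hydrogens and nothing else. The alkyne `C[C:4]#[C:3]Br` has two triply bonded carbons with one substituent each: C4 bears a methyl group and C3 bears a bromine atom.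

Now the right side, `C[N:8]1[CH2:1][C:4](C)=[C:3](Br)[CH2:9]1`. Follow its ring from the nitrogen: N8, C1, C4, C3, C9 and back to N8, a ring of five atoms. The methyl group stays on N8, the second methyl group on C4 and the bromine atom on C3.

Reading the two sides against each other, two bonds must form. C1-C4 is a new bond, joining a methylene carbon to the carbon that bears the methyl group. C9-C3 is the other new bond, joining the second methylene carbon to the carbon that bears the bromine atom. C1-N8, a double bond on the left, drops to a single bond. C4-C3, a triple bond on the left, stands as a double bond on the right, with its methyl group and bromine atom still in place. Every pair of atoms linked on the left is still linked on the right, and the product is drawn with no formal charges.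

At the saddle point of this step, the reacting atoms N8, C1, C4, C3 and C9 form a ring of five atoms. Our question now concerns C1-C4 and C9-C3 at that point, and the place of this step among its class.

Counted from the complex of the two partners, the energies are electronic, at B3LYP-D3(BJ)/def2-SVP in the gas phase; how far a bond has come is measured by the share made of its change in Wiberg bond order from end to end of the path. 3.5 kcal/mol up to the saddle point, -86.3 kcal/mol from end to end of the path. The saddle point in numbers: C1-C4 2.70 Å (bond order 0.13) and C9-C3 2.59 Å (bond order 0.15). At the saddle point the two forming bonds have come 14% of their way on the mean; its class, 123 steps computed alike, has a median of 21%, with eight of ten from 15% to 23%: this step lies at the lower edge of that span, within a point of its end. Of these steps the half with a reaction energy of -67.2 kcal/mol or under has its saddle points at a median of 19%, the other half at 22%: in this class the bonds have come less far at the saddle points of the more downhill steps; this step is of the more downhill half. Its class beside two others computed alike, in the order of their median reaction energies; each gives that median and the median of how far the bonds have come at the saddle points: this step's own class, 123 steps: -67.2 kcal/mol, 21%; 97 steps of the kind a transfer of two hydrogens from an amine borane to a carbonyl group: -15.3 kcal/mol, 38%; 54 steps of the kind an ester pyrolysis (syn elimination of an acid from a carboxylic or carbonic ester): +9.6 kcal/mol, 53%. In this step's class the bonds have come within 6 points of the class's median in eight of ten or more of the steps: so much to allow for on a next step of the class; less far the more downhill that next step is.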